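`CC(=O)[N-:8]/[N+:3](C)=[N:7]/C.C[C:1](CC#N)=[CH2:9]>>CC(=O)[N:8]1[N:3](C)[N:7](C)[C@@:1](C)(CC#N)[CH2:9]1`

`C/[N:7]=[N+:3](\C)[N-:8]C(=O)C(F)(F)F.C[C:1](CC#N)=[CH2:9]>>C[N:7]1[N:3](C)[N:8](C(=O)C(F)(F)F)[CH2:9][C@@:1]1(C)CC#N`

The pair shown is made of two reactions of a single class: from left to right as drawn, a 1,3-dipolar cycloaddition of an azimine to an alkene each time.

The same alkene stands on the left-hand side of the acetyl member and of the trifluoroacetyl member, and beside it stands an azimine with the same chain of three nitrogens. The alkene has a methylene end, C9, and an inner carbon, C1, which carries a methyl group and a cyanomethyl group. In the azimine, N8 has a formal negative charge, N3 has a formal positive charge and a methyl group, and N7 is double-bonded to N3 and has a methyl group of its own. The right-hand side of each reaction is a single molecule: a five-membered ring of three nitrogens and two carbons, with no formal charges. Read round the ring, the atoms are N8, N3, N7, C1 and C9. The ring has two bonds that the left-hand side lacks: N7-C1 forms and N8-C9 forms. N7-N3 drops to a single bond, and C1-C9 drops to a single bond. The one group that changes is the group on N8: acetyl in the acetyl member, trifluoroacetyl in the trifluoroacetyl member. Its carbonyl carbon is bonded directly to N8 on both sides of each reaction, in the open chain on the left and on the ring on the right. N8 is itself an atom whose bonds change. The three fluorines of the trifluoroacetyl member stand where the acetyl member has three hydrogens, on the carbon two bonds away from N8.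

Which member has the lower, that is the more negative, reaction energy is said only for differences above 1.0 kcal/mol; a reaction energy is, for both members, the difference between the separate, relaxed molecules of the two sides, left-hand side subtracted from right-hand side; only the medium changes; the reaction energies stay electronic and at B3LYP-D3(BJ)/def2-SVP; the four numbers rest on the structures optimised in the gas phase.

In the gas phase the acetyl member shows a reaction energy of -47.1 kcal/mol, the trifluoroacetyl member one of -41.8 kcal/mol; the difference comes to 5.3 kcal/mol, and the lower value belongs to the acetyl member.

The acetyl member has a reaction energy of -43.8 kcal/mol in a conductor-like polarizable continuum model of toluene, the trifluoroacetyl member one of -38.5 kcal/mol: a difference of 5.3 kcal/mol, and the acetyl member lies lower.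

The difference, the trifluoroacetyl member's reaction energy less the acetyl member's, is itself a reaction energy: that of a formal exchange, the trifluoroacetyl member's reaction run forwards and the acetyl member's run backwards.

Between the gas phase and the conductor-like model of toluene the shifts in reaction energy are +3.3 kcal/mol for the acetyl member, +3.3 kcal/mol for the trifluoroacetyl member: the difference stays at +5.3 kcal/mol, the same to the tenth.

The count for this class covers 289 pairs built from 214 reactions: a pair's difference changes by a median of 0.5 kcal/mol, against 3.3 kcal/mol for a reaction energy alone, both as sizes; in eight pairs out of ten the change is 0.9 kcal/mol or less; ranking is possible in the gas phase for 224 pairs: in the conductor-like model of toluene the ranking comes out the same in 207, opposite in none, too close to call in 17; this pair was itself counted.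

On a further pair from this class, take the difference in the conductor-like model of toluene to be its value in the gas phase: within 0.9 kcal/mol of that value eight times out of ten; the ranking is kept in 207 of 224 ranked pairs; the 0.5 kcal/mol of a difference compares with 3.3 kcal/mol for a reaction energy on its own: at least double; the 0.9 kcal/mol reflects how the differences scatter, not how accurate the continuum model is.

In this pair the difference is the same to the tenth at both settings, within the rule's 0.9 kcal/mol; and the acetyl member keeps the lower reaction energy from the gas phase to the conductor-like model of toluene.

How often such an estimate holds was counted on some computed cases of the class; for further cases it may hold less often.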